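The nitrile sulfide `COC[C:9]#[N+:5][S-:4]` has two reacting ends. C9 carries a methoxymethyl group and is triply bonded to N5, which bears the formal positive charge. S4, at the other end, bears the formal negative charge and no substituent. The alkyne `CC(C)(C)[C:1]#[CH:7]` has two distinct ends as well: C7 carries only a hydrogen, whereas C1 carries a tert-butyl group. Each end of the nitrile sulfide can meet either end of the alkyne, and the two possible pairings give two rival paths. Either way the product is an isothiazole, a ring of five atoms that holds sulfur and nitrogen side by side.

On the substituted carbon at sulfur path, `COC[C:9]#[N+:5][S-:4].CC(C)(C)[C:1]#[CH:7]>>COC[c:9]1[n:5][s:4][c:1](C(C)(C)C)[cH:7]1`, C9-C7 and S4-C1 form, giving `COCc1cc(C(C)(C)C)sn1`. The tert-butyl group then stands on the ring carbon bonded to sulfur, and the methoxymethyl group stands on the ring carbon bonded to nitrogen. On the substituted carbon at carbon path, `COC[C:9]#[N+:5][S-:4].CC(C)(C)[C:1]#[CH:7]>>COC[c:9]1[n:5][s:4][cH:7][c:1]1C(C)(C)C`, C9-C1 and S4-C7 form, giving `COCc1nscc1C(C)(C)C`. Here the two substituents stand on adjacent ring carbons, and the ring carbon bonded to sulfur keeps its hydrogen.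

The forecaster judged that the tert-butyl group would be the dominant factor. It reasoned that the new C9-C1 bond would join two substituted atoms and push the tert-butyl and methoxymethyl groups toward one another. The forecaster argued that S4 would offer room beside the tert-butyl group on the other path with its long forming bond and its lack of a substituent. The forecaster thought that the occupied orbital of the alkyne would be polarised toward C7 and that the accepting orbital of the nitrile sulfide would be weighted toward C9. It reasoned that orbital matching would favour the C9-C7 pairing too. The forecaster expected that the substituted carbon at sulfur path would have the lower barrier by a clear margin.

Barriers are counted from the separated molecules; unless something else is named they are given in electronic energy, in the gas phase, at ωB97M-V/def2-TZVP//B3LYP-D3(BJ)/def2-SVP. On the order of the two paths, the blind forecast that the substituted carbon at sulfur path would have the lower barrier holds: the barrier in electronic energy above the separated molecules at ωB97M-V/def2-TZVP//B3LYP-D3(BJ)/def2-SVP in the gas phase on the substituted carbon at sulfur path, 8.7 kcal/mol, is lower than that on the substituted carbon at carbon path, 14.6 kcal/mol. The blind forecast of 2.5 kcal/mol for the gap by which the substituted carbon at sulfur path would lie below the other, both barriers taken in electronic energy above the separated molecules at ωB97M-V/def2-TZVP//B3LYP-D3(BJ)/def2-SVP in the gas phase, came out 3.4 kcal/mol too small.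

What do the two transition states look like? The bond orders are of Wiberg's kind, in the IAO basis, at B3LYP-D3(BJ)/def2-SVP. One saddle point has lengths of 2.18 Å for C9-C7 and 3.11 Å for S4-C1 at the transition state of the substituted carbon at sulfur path. In this structure, the two forming bonds have made 18% of their change in bond order on average, and the calculation assigns it a synchronicity of 0.79 at the transition state of the substituted carbon at sulfur path. The other saddle point has lengths of 2.43 Å for C9-C1 and 2.65 Å for S4-C7 at the transition state of the substituted carbon at carbon path. Here the two forming bonds have made 20% of their change in bond order on average, and the optimised structure comes with a synchronicity of 0.95 at the transition state of the substituted carbon at carbon path. On the balance of its two forming bonds, S4-C7 and C9-C1 are about equally far along at the transition state of the substituted carbon at carbon path.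

The substituted carbon at sulfur path is favoured over the substituted carbon at carbon path, of the paths computed. Set side by side, the barrier in electronic energy above the separated molecules at ωB97M-V/def2-TZVP//B3LYP-D3(BJ)/def2-SVP in the gas phase of the substituted carbon at carbon path lies 5.9 kcal/mol above that of the substituted carbon at sulfur path.

What sets the two transition states apart? The place of each on its path comes up next: the transition state is early in both paths. The mean share of their change in bond order that the two forming bonds have made at the transition state of the substituted carbon at sulfur path, 18%, and that at the transition state of the substituted carbon at carbon path, 20%, are about the same. The balance between the forming bonds is a separate question: the synchronicity at the transition state of the substituted carbon at sulfur path, 0.79, is smaller than that at the transition state of the substituted carbon at carbon path, 0.95.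

Beyond the saddle points stand the two isothiazoles. For these products, the reaction energy in electronic energy between the separate, relaxed molecules of the two sides at ωB97M-V/def2-TZVP//B3LYP-D3(BJ)/def2-SVP in the gas phase on the substituted carbon at carbon path, -85.9 kcal/mol, is higher than that on the substituted carbon at sulfur path, -88.6 kcal/mol. A second pair of barriers remains to be set beside the first: the barrier in electronic energy above the separated molecules at B3LYP-D3(BJ)/def2-SVP in the gas phase on the substituted carbon at carbon path, 8.9 kcal/mol, is higher than that on the substituted carbon at sulfur path, 2.6 kcal/mol.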